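Look first at the ether as drawn, `[CH2:2]=[CH:5][C@H:3]([O:7][C:9](=[CH2:8])C)c1ccc(F)cc1`. C3 carries the fluorophenyl ring, the oxygen O7 and the vinyl group made of C5 and C2. O7 links C3 to C9, which bears a methyl group and the methylene end C8. The fluorine sits para on the ring. Now see the whole step: `C[C:9]([O:7][C@H:3](c1ccc(F)cc1)[CH:5]=[CH2:2])=[CH2:8]>>C[C:9](=[O:7])[CH2:8][CH2:2]/[CH:5]=[CH:3]/c1ccc(F)cc1`.

As drawn, from left to right, this step is a Claisen-type [3,3]-sigmatropic rearrangement of an allyl vinyl or allyl aryl ether, sulfide or amine.

Which bonds change? C8-C2 forms and O7-C3 breaks. C9-O7 rises to a double bond, and C3-C5 rises to a double bond. C8-C9 drops to a single bond, and C5-C2 drops to a single bond. The reacting atoms form a ring of six atoms, and at the saddle point that ring is a chair.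

What barrier would you expect from these structures alone? The forecaster reasoned that the methyl group on C9 should stabilize the partial charge there and ease the step slightly. It also thought that the aryl ring on C3 would stabilize cationic and radical character at that carbon by conjugation. The para fluorine was expected to change little. The forecaster concluded that the barrier should lie somewhat below that of the parent system.

And the reaction energy? The forecaster reasoned that turning the enol ether into a ketone would be the main driver. It also expected extra stabilization from conjugation of C3-C5 with the aryl ring. The forecaster judged that the product should end up more downhill than in a simple aliphatic case.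

How high is the barrier, then? Unless something else is named, an energy here is an electronic energy at ωB97M-V/def2-TZVP on geometries from B3LYP-D3(BJ)/def2-SVP in the gas phase and a barrier is counted from the reactant at its lowest located minimum. The calculation arrives at a 29.7 kcal/mol barrier at ωB97M-V/def2-TZVP//B3LYP-D3(BJ)/def2-SVP in the gas phase, in electronic energy, above the reactant at its lowest located minimum. The blind forecast of 24.0 kcal/mol for the barrier in electronic energy above the reactant at its lowest located minimum at ωB97M-V/def2-TZVP//B3LYP-D3(BJ)/def2-SVP in the gas phase came out 5.7 kcal/mol too low.

But from where do you count? The minimum at the reactant end of the path is a starting point of its own, and from it you get a 26.1 kcal/mol barrier at ωB97M-V/def2-TZVP//B3LYP-D3(BJ)/def2-SVP in the gas phase, in electronic energy, above the minimum at the reactant end of the path.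

What if you change the level? One set of structures, the saddle point and the minima on both sides as optimised at B3LYP-D3(BJ)/def2-SVP, gives a barrier in electronic energy above the reactant at its lowest located minimum in the gas phase of 23.8 kcal/mol at B3LYP-D3(BJ)/def2-SVP, 22.0 kcal/mol at B3LYP-D3(BJ)/6-31G(d), 30.5 kcal/mol at M06-2X/def2-TZVP, 31.4 kcal/mol at ωB97X-D/def2-SVP and 29.7 kcal/mol at ωB97M-V/def2-TZVP. You can walk through the shifts one by one, starting from the level of the geometry. First, going from B3LYP-D3(BJ)/def2-SVP to B3LYP-D3(BJ)/6-31G(d)//B3LYP-D3(BJ)/def2-SVP, in electronic energy in the gas phase, lowers the barrier, counted from the reactant at its lowest located minimum, by 1.8 kcal/mol. Next, going from B3LYP-D3(BJ)/def2-SVP to M06-2X/def2-TZVP//B3LYP-D3(BJ)/def2-SVP, in electronic energy in the gas phase, raises the barrier, counted from the reactant at its lowest located minimum, by 6.7 kcal/mol. And third, going from B3LYP-D3(BJ)/def2-SVP to ωB97X-D/def2-SVP//B3LYP-D3(BJ)/def2-SVP, in electronic energy in the gas phase, raises the barrier, counted from the reactant at its lowest located minimum, by 7.6 kcal/mol.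

Last comes the medium, with two solvents and two models for each. For the first solvent, the barrier, counted from the reactant at its lowest located minimum, falls by 2.0 kcal/mol on the way from the gas phase into a conductor-like polarizable continuum model of acetonitrile, at B3LYP-D3(BJ)/def2-SVP, in electronic energy. With the second model, the barrier, counted from the reactant at its lowest located minimum, falls by 2.0 kcal/mol on the way from the gas phase into the SMD (solvation model based on density) continuum model of acetonitrile, at B3LYP-D3(BJ)/def2-SVP, in electronic energy. The other solvent comes next, and the barrier, counted from the reactant at its lowest located minimum, falls by 1.1 kcal/mol on the way from the gas phase into a conductor-like polarizable continuum model of toluene, at B3LYP-D3(BJ)/def2-SVP, in electronic energy. Its second model completes the set: the barrier, counted from the reactant at its lowest located minimum, falls by 1.3 kcal/mol on the way from the gas phase into the SMD (solvation model based on density) continuum model of toluene, at B3LYP-D3(BJ)/def2-SVP, in electronic energy.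

Where does the step lead? The step ends in a -24.4 kcal/mol reaction energy at ωB97M-V/def2-TZVP//B3LYP-D3(BJ)/def2-SVP in the gas phase, in electronic energy, between the minima at the two ends of the path. The calculation also yields a -25.6 kcal/mol reaction energy at B3LYP-D3(BJ)/def2-SVP in the gas phase, in electronic energy, between the minima at the two ends of the path. Last comes a -21.8 kcal/mol reaction energy at ωB97M-V/def2-TZVP//B3LYP-D3(BJ)/def2-SVP in the gas phase, in electronic energy, between the reactant and the product, each at its lowest located minimum. The blind forecast of -23.0 kcal/mol for the reaction energy in electronic energy between the reactant and the product, each at its lowest located minimum at ωB97M-V/def2-TZVP//B3LYP-D3(BJ)/def2-SVP in the gas phase came out 1.2 kcal/mol too low, which counts as a hit.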